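`C/[CH:7]=[CH:5]/[CH:2]=[CH2:3].O=[N+]([O-])[C:6]#[C:1]C(F)(F)F>>C[C@@H:7]1[CH:5]=[CH:2][CH2:3][C:6]([N+](=O)[O-])=[C:1]1C(F)(F)F`

`N#C/[CH:7]=[CH:5]/[CH:2]=[CH2:3].O=[N+]([O-])[C:6]#[C:1]C(F)(F)F>>N#C[C@@H:7]1[CH:5]=[CH:2][CH2:3][C:6]([N+](=O)[O-])=[C:1]1C(F)(F)F`

Each of the two reactions drawn here, read from left to right, is a Diels-Alder reaction with an alkyne as the dienophile.

One group is swapped between the two drawings: the methyl member has a methyl group on C7, and the cyano member has a cyano group on that carbon. In both members the diene is an open chain of four carbons, running C3, C2, C5, C7, with double bonds at C3-C2 and C5-C7. C3 is a bare methylene end, and C2 and C5 each carry one hydrogen. The partner in both members is one alkyne, with a triple bond at C6-C1. C6 carries a nitro group and C1 carries a trifluoromethyl group.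

The bench chemist's bookkeeping is the same for both reactions. C3-C6 forms and C7-C1 forms, and no bond is drawn as breaking. C3-C2 drops to a single bond, as does C5-C7. C2-C5 rises to a double bond. C6-C1 drops to a double bond.

The swapped group therefore sits directly on a reacting atom: C7 is the diene end that takes on a new bond, to C1. Each product is a six-membered carbon ring with two double bonds, at C2-C5 and C6-C1, and C3 is now a ring methylene. The nitro and trifluoromethyl groups stay on C6 and C1. C7 is now a ring carbon bearing one hydrogen and the methyl or cyano group, and it is a stereocentre as drawn.

Both members' barriers are counted from the separated molecules; both media use one set of geometries, optimised in the gas phase; no lower barrier is named where the two lie within 1.0 kcal/mol; electronic energy and the level B3LYP-D3(BJ)/def2-SVP apply to every barrier here.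

In the gas phase one finds a barrier of 2.7 kcal/mol for the methyl member and of 7.7 kcal/mol for the cyano member; the gap is 5.0 kcal/mol, and the lower barrier is the methyl member's.

In a conductor-like polarizable continuum model of toluene the calculation gives 2.2 kcal/mol for the methyl member and 7.2 kcal/mol for the cyano member, a gap of 5.0 kcal/mol with the methyl member as the lower.

From the gas phase to the conductor-like model of toluene the methyl member's barrier moves by -0.5 kcal/mol and the cyano member's by -0.5 kcal/mol: taken as the cyano member's barrier less the methyl member's, the gap is +5.0 kcal/mol before the change and after, the same to the tenth.

With 210 pairs of 233 reactions of this class counted, a barrier's move has a median size of 0.3 kcal/mol, a gap's move one of 0.2 kcal/mol, and eight of ten gaps move by no more than 0.5 kcal/mol; of the 135 pairs with a called gap in the gas phase the order is the same in the conductor-like model of toluene for 126, the other way round for none and too close to call for 9; this pair is among those counted.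

Should a further pair of this class come up, take the gap in the gas phase as the estimate of the gap in the conductor-like model of toluene, usually to within 0.5 kcal/mol; a barrier by itself moves by 0.3 kcal/mol in the median, more than a gap (0.2 kcal/mol) but less than twice as far; these numbers are on the change of medium alone, not on how true the continuum model is.

This pair's gap moves by 0.0 kcal/mol, within the allowance of 0.5 kcal/mol; and the order stands: the lower barrier is the methyl member's in the gas phase and in the conductor-like model of toluene.

How often such an estimate holds was counted on some computed cases of the class; for further cases it may hold less often.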